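`[CH3:4][OH:9].N#Cc1ccc(C[CH:8]=[O:1])cc1>>[CH2:4]=[O:9].N#Cc1ccc(C[CH2:8][OH:1])cc1`

`[CH3:4][OH:9].c1cc(C[CH:8]=[O:1])ccn1>>[CH2:4]=[O:9].c1cc(C[CH2:8][OH:1])ccn1`

As drawn, from left to right, either reaction is an uncatalysed transfer of two hydrogens from an alcohol to a carbonyl group.

The single change lies in the ring of the aldehyde: the 4-cyanophenyl member carries a benzene ring with a cyano group, and the 4-pyridyl member carries a pyridine ring, whose ring nitrogen stands at the position held in the other ring by the carbon bearing the cyano group. Methanol is the alcohol in both reactions, with C4 as its carbon and O9 as its oxygen; H4 sits on C4 and H9 on O9. In each aldehyde, C8 is the carbonyl carbon and O1 the carbonyl oxygen. C8 is joined to a methylene carbon, and that methylene carbon is joined to the ring. The bonds H4-C4 and O9-H9 break, and the bonds H4-C8 and H9-O1 form. C4-O9 rises to a double bond, and C8-O1 drops to a single bond. The changed position is para to the ring carbon bearing the methylene group, further off from the reacting atoms than that methylene carbon. The products are formaldehyde, made up of C4 and O9, and a primary alcohol that keeps the ring of its aldehyde.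

Which barrier is the lower is said only for gaps over 1.0 kcal/mol; no structure is optimised anew in the solvent model: the geometries are the gas-phase ones; the numbers compared are electronic energies at B3LYP-D3(BJ)/def2-SVP; for either member a barrier is the height above the separated molecules.

In the gas phase the barrier is 19.7 kcal/mol for the 4-cyanophenyl member and 20.9 kcal/mol for the 4-pyridyl member; between the two lies a gap of 1.2 kcal/mol, the 4-cyanophenyl member being the lower.

In a conductor-like polarizable continuum model of toluene one finds a barrier of 21.5 kcal/mol for the 4-cyanophenyl member and of 22.1 kcal/mol for the 4-pyridyl member, a gap of 0.6 kcal/mol: too close to call.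

The change from the gas phase to the conductor-like model of toluene moves the 4-cyanophenyl member's barrier by +1.8 kcal/mol and the 4-pyridyl member's by +1.2 kcal/mol; the gap, the 4-pyridyl member's barrier less the 4-cyanophenyl member's, goes from +1.2 kcal/mol to +0.6 kcal/mol: a move of 0.6 kcal/mol.

For the 250 pairs counted in this class, which 226 reactions make up, a barrier's move has a median size of 1.4 kcal/mol, a gap's move one of 0.2 kcal/mol, and eight of ten gaps move by no more than 0.5 kcal/mol; where the gap is called in the gas phase, in 136 pairs, the order holds in the conductor-like model of toluene in 121, turns in none and is too close to call in 15; this pair is one of those counted.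

Should a further pair of this class come up, the gap in the gas phase stands for the gap in the conductor-like model of toluene, give or take 0.5 kcal/mol in eight cases of ten; against a gap's 0.2 kcal/mol, a barrier's own median move is 1.4 kcal/mol: twice as much or more; the 0.5 kcal/mol comes from the spread of the gaps' moves and holds nothing of the error of the continuum model.

This pair's own move of the gap, 0.6 kcal/mol, lies beyond the 0.5 kcal/mol of eight in ten; and the order that is called in the gas phase cannot be called in the conductor-like model of toluene.

How often such an estimate holds was counted on some computed cases of the class; for further cases it may hold less often.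

The gas-phase barriers are better taken from ωB97M-V/def2-TZVP, which on the same geometries gives 29.3 kcal/mol for the 4-cyanophenyl member and 29.6 kcal/mol for the 4-pyridyl member.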